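In `COC(=O)O[c:9]1nc[cH:5][n:1][n:8]1.Clc1cccc([C:4]#[CH:7])c1>>COC(=O)O[c:9]1nc[cH:5][c:4](-c2cccc(Cl)c2)[cH:7]1.[N:1]#[N:8]`, C9-C7 and C5-C4 are the bonds to make, and C9-N8 and N1-C5 are the bonds to break. As drawn, from left to right, this step is a Diels-Alder reaction of a triazine or pyridazine with an alkyne in which dinitrogen leaves in the same kinetic step. From the saddle point the path followed at this level leads down to the aromatic ring and dinitrogen and passes the bicyclic adduct's geometry without stopping at a minimum.

Now the drawing, for my own later use. The triazine `COC(=O)O[c:9]1nc[cH:5][n:1][n:8]1` is a six-membered ring of three nitrogens and three carbons. N8 and N1 are neighbours, with N8 bonded to C9 and N1 bonded to C5, and C9 and C5 are three ring bonds apart by either route round the ring. C9 carries a methyl carbonate group through an oxygen, and C5 carries a hydrogen. The alkyne `[CH:7]#[C:4]c1cccc(Cl)c1` is terminal: C7 bears a hydrogen, and C4 bears a phenyl ring with a chlorine meta to the alkyne. C7-C4 is the triple bond of this molecule and becomes an aromatic ring bond in the product. Note the pairing: the hydrogen-bearing alkyne carbon goes onto the carbonate-bearing ring carbon, and the phenyl-bearing alkyne carbon goes onto the ring carbon with the hydrogen. The two neighbouring nitrogens leave the ring as a pair: N8-N1 is a ring bond in the triazine and the triple bond of dinitrogen, `N#N`. The product `COC(=O)O[c:9]1[cH:7][c:4](-c2cccc(Cl)c2)[cH:5]cn1` has a new six-membered ring with a single nitrogen, in which C7 and C4 are ring atoms, C7 with its hydrogen and C4 with the chlorophenyl group.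

Counted from the separated molecules: electronic energies, gas phase, geometries from B3LYP-D3(BJ)/def2-SVP throughout. 19.4 kcal/mol at B3LYP-D3(BJ)/def2-SVP, 23.3 kcal/mol at ωB97M-V/def2-TZVP: this step's barrier moves by +3.9 kcal/mol between the two. In its class, 296 steps computed alike, the same change comes to +4.1 kcal/mol in the median and to between +3.0 kcal/mol and +6.4 kcal/mol in eight of ten: this step lies inside that span. For a next step of this class computed alike, add the class's median to its barrier at B3LYP-D3(BJ)/def2-SVP and allow 2.3 kcal/mol either way for the barrier at ωB97M-V/def2-TZVP: in eight of ten cases or more a counted step stayed within the allowance. If nothing is added, this step's barrier at B3LYP-D3(BJ)/def2-SVP is 3.9 kcal/mol off the one at ωB97M-V/def2-TZVP; the sum with the median, 23.5 kcal/mol, is 0.2 kcal/mol off, within the allowance. The 296 steps counted do not include this step.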